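`C=CC[N+:6](=[CH2:3])[O-:2].C[C:4]#[CH:8]>>C=CC[N:6]1[CH2:3][C:4](C)=[CH:8][O:2]1`

`CC[N+:6](=[CH2:3])[O-:2].C[C:4]#[CH:8]>>CC[N:6]1[CH2:3][C:4](C)=[CH:8][O:2]1`

As drawn, from left to right, either reaction is a 1,3-dipolar cycloaddition of a nitrone to an alkyne.

The single change between the two structures is the group on N6: an allyl group in the allyl member, an ethyl group in the ethyl member. Each nitrone carries a methylene end, C3, double-bonded to the positively charged N6, and a negatively charged O2 on that same nitrogen. The alkyne in both members is propyne, with a methyl group on C4 and a hydrogen on C8. In both members C3-C4 and O2-C8 form and no bond breaks outright; C3-N6 drops to a single bond, and the C4-C8 triple bond becomes a double bond. N6 takes no new partner. The changed group sits on N6, one bond from C3 and O2, the nitrone atoms that form the new bonds. Each product is a five-membered ring of N6, C3, C4, C8 and O2, with the methyl group on C4 and the allyl or ethyl group on N6.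

The two barriers have one kind of zero: the separated molecules; no lower barrier is named where the two lie within 1.0 kcal/mol; both media are asked on one set of geometries, optimised in the gas phase; every barrier below is an electronic energy at B3LYP-D3(BJ)/def2-SVP. In the gas phase the calculation gives 10.3 kcal/mol for the allyl member and 12.0 kcal/mol for the ethyl member; the allyl member's is the lower by 1.7 kcal/mol. The allyl member comes to a barrier of 12.2 kcal/mol in a conductor-like polarizable continuum model of toluene, the ethyl member to one of 13.7 kcal/mol; the allyl member's is the lower by 1.5 kcal/mol. Set against the gas phase, the conductor-like model of toluene moves the allyl member's barrier by +1.9 kcal/mol and the ethyl member's by +1.7 kcal/mol; the gap, the ethyl member's barrier less the allyl member's, goes from +1.7 kcal/mol to +1.5 kcal/mol: a move of 0.2 kcal/mol. For the 266 pairs counted in this class, which 274 reactions make up, the same change of medium moves a barrier by 2.2 kcal/mol in the median and a pair's gap by 0.2 kcal/mol, sizes without sign; eight of ten gaps move by 0.4 kcal/mol or less; counted over the 183 pairs whose gap is called in the gas phase: the same order in the conductor-like model of toluene in 173, the other order in none, too close to call in 10; this pair is among those counted. When a further pair of the class is taken up, the estimate of the gap in the conductor-like model of toluene is the gap in the gas phase, to within 0.4 kcal/mol in eight cases of ten; a single barrier is another matter: its median move, 2.2 kcal/mol, is at least twice the gap's, 0.2 kcal/mol; these numbers leave aside how near the continuum model comes to the truth. Worked on this pair: a move of 0.2 kcal/mol, within the 0.4 kcal/mol that eight of ten keep; the order of the two holds, with the allyl member the lower in the gas phase as in the conductor-like model of toluene.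

How often such an estimate holds was counted on some computed cases of the class; for further cases it may hold less often.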